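`COc1ccc([C:7]2=[CH:2][C@H:5]3[O:1][C:8](=O)[C@:4]2(Cl)[CH:10]=[CH:9]3)cc1`

Chlorine sits on the bridgehead C4, and next to it stands C7, which carries the methoxyphenyl group and a double bond to C2. The other bridgehead, C5, bears a hydrogen and the ring oxygen O1. O1 is joined to the carbonyl carbon C8, and C8 is bonded to C4. The reaction as drawn is `COc1ccc([C:7]2=[CH:2][C@H:5]3[O:1][C:8](=O)[C@:4]2(Cl)[CH:10]=[CH:9]3)cc1>>O=[C:8]=[O:1].COc1ccc(-[c:7]2[c:4](Cl)[cH:10][cH:9][cH:5][cH:2]2)cc1`.

As drawn, from left to right, this step is a retro-Diels-Alder loss of carbon dioxide from the bicyclic adduct of a 2-pyrone and an alkyne.

C4-C8 and C5-O1 break, and C8 leaves with O1 as carbon dioxide.

What should these structures lead one to look for? The forecaster reasoned that a bridged skeleton turning into a flat benzene ring and a very stable small molecule would release a great deal of energy. It concluded that the transition state should therefore come early on the path.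

Which bond should go ahead? The forecaster argued that charge or radical character at C4 should be stabilised by the chlorine and by the neighbouring aryl-bearing alkene. It thought the polarised C5-O1 should stay intact until late. It expected C4-C8 to lengthen first and C5-O1 to follow, with the whole change running in one stage through a single transition state.

And the height of the climb? The forecaster reasoned that the new benzene ring should lower the cost of breaking the bridge. It assumed that the chlorine at C4 and the aryl group would ease the stretching of C4-C8 further.

The calculation follows the two bridge bonds from the reactant end. Unless something else is named, an energy here is an electronic energy at B3LYP-D3(BJ)/def2-SVP in the gas phase, and a barrier is counted from the minimum at the reactant end of the path. The charges are IAO charges and the bond orders are of Wiberg's kind, in the IAO basis. Take C4-C8 and C5-O1: 3% into the stretch of the path in which the bonds change, the electronic energy at B3LYP-D3(BJ)/def2-SVP in the gas phase stands at 3.7 kcal/mol above the minimum at the reactant end of the path; C4-C8 is 1.59 Å long (bond order 0.84), C5-O1 is 1.59 Å long (0.80).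

Where does the transition state lie? The transition state lies at 34% of the stretch of the path in which the bonds change. The blind forecast that the transition state would be early holds: the two breaking bonds have made 38% of their change in bond order at the transition state, on average: by that measure (under 40% early, over 60% late) it is early; where it lies on the way, in per cent of the stretch, is another measure.

The climb to the transition state comes out as a 17.5 kcal/mol barrier in electronic energy above the minimum at the reactant end of the path at ωB97M-V/def2-TZVP//B3LYP-D3(BJ)/def2-SVP in the gas phase. Beside it stands a 12.5 kcal/mol barrier in electronic energy above the minimum at the reactant end of the path at B3LYP-D3(BJ)/def2-SVP in the gas phase. The blind forecast of 28.0 kcal/mol for the barrier in electronic energy above the minimum at the reactant end of the path at B3LYP-D3(BJ)/def2-SVP in the gas phase lies 15.5 kcal/mol over the calculated value.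

How do C4-C8 and C5-O1 share out their change? C4-C8 reaches half of its change at 50% of the stretch of the path in which the bonds change, and C5-O1 reaches half of its change at 36% of that stretch. C5-O1 is further along than C4-C8 at the transition state. As for the sequence, the blind forecast that C4-C8 would change before C5-O1 along the path has the numbers leaning against it: they put C5-O1 ahead, though not by enough on every measure for a firm call. The forecast that the path would run in one stage holds: along the path the bonds change in one stage.

Return to C4-C8 and C5-O1 once more: 100% into the stretch of the path in which the bonds change, the electronic energy at B3LYP-D3(BJ)/def2-SVP in the gas phase stands at 29.2 kcal/mol below the minimum at the reactant end of the path; C4-C8 is 2.41 Å long (bond order 0.07), C5-O1 is 2.35 Å long (0.02). At 100% of that stretch the path is not yet at its end: the energy there lies 27.1 kcal/mol above the minimum at the product end of the path. The whole step has a reaction energy in electronic energy between the minima at the two ends of the path at B3LYP-D3(BJ)/def2-SVP in the gas phase that comes to -56.3 kcal/mol.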